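The reaction `[N-:2]=[N+:9]=[O:6].C[C:1]#[C:5]c1ccccc1F>>C[c:1]1[n:2][n:9][o:6][c:5]1-c1ccccc1F` pairs nitrous oxide with an alkyne whose carbon C1 carries a methyl group and whose carbon C5 carries a phenyl ring, with fluorine on the ring carbon next to the point of attachment. As drawn, from left to right, this step is a 1,3-dipolar cycloaddition of nitrous oxide to an alkyne. Nitrous oxide is drawn as a chain of three atoms, with a formal negative charge on the terminal nitrogen N2, a formal positive charge on the central nitrogen N9, and the oxygen O6 at the other end. Each end of this chain meets one alkyne carbon. The oxygen end bonds to the aryl-bearing carbon: O6-C5 forms. The nitrogen end bonds to the methyl-bearing carbon: N2-C1 forms. In the same step, O6-N9 drops to a single bond, and C5-C1 goes from a triple bond to a double bond. New in the product is a five-membered ring, in which C1 bears N2 and the methyl group, and C5 bears O6 and the fluorinated phenyl ring.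

Measured from the separated molecules, the two barriers share one level, B3LYP-D3(BJ)/def2-SVP in the gas phase, which also gave geometries and harmonic frequencies; in this class two molecules meet at the saddle point. The zero-point energy is the vibrational energy left at absolute zero; the saddle point's share less the starting point's is added to the electronic barrier. This step has an electronic barrier of 24.8 kcal/mol; with zero-point energy it stands at 25.3 kcal/mol: a correction of +0.5 kcal/mol. With 119 of the class's steps counted the median correction is +0.6 kcal/mol; four in five range from +0.5 kcal/mol to +0.7 kcal/mol; the step told here lies at the lower end of that range. The electronic barrier of a further step, raised by 0.6 kcal/mol, estimates the barrier with zero-point energy; the margin, 0.1 kcal/mol, was enough for at least four in five counted steps. Tried on this step: 24.8 kcal/mol and 0.6 kcal/mol add up to 25.4 kcal/mol; the calculation gives 25.3 kcal/mol: 0.1 kcal/mol off, inside the margin.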